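`CC(=O)c1ccc([S@:6]([CH2:5][CH:1]=[CH2:4])=[O:9])cc1`

Allyl sulfoxide step, notes for later. S6 carries three groups as drawn: O9, the methylene carbon C5, and an aryl ring with an acetyl group para to the sulfur. C5 is joined to C1, and C1 is joined by the double bond to the terminal carbon C4, so the allyl unit hangs from sulfur through C5. The reaction as drawn: `CC(=O)c1ccc([S@:6]([CH2:5][CH:1]=[CH2:4])=[O:9])cc1>>CC(=O)c1ccc([S:6][O:9][CH2:4][CH:1]=[CH2:5])cc1`.

As drawn, from left to right, this step is a [2,3]-sigmatropic rearrangement of an allylic sulfoxide or selenoxide (the Mislow-Evans type).

Now read the two sides against each other. On the right the allyl unit sits on O9 through C4, and the double bond has moved over to C1-C5. O9 is still on S6, and S6 still holds the aryl ring. So C4-O9 forms and C5-S6 breaks. C1-C5 rises to a double bond, C4-C1 drops to a single bond, and S6-O9 drops to a single bond. The acetyl group stays as it is. The reacting atoms O9, S6, C5, C1 and C4 form a ring of five atoms at the transition state.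

Things to settle: the height of the barrier, the place of the transition state on the path, and the order in which the two drawn bonds change. Conventions before any numbers: barriers are counted from the minimum at the reactant end of the path; unless something else is named they are given in electronic energy, in the gas phase, at B3LYP-D3(BJ)/def2-SVP. For the bonds, the charges are IAO charges and the bond orders are of Wiberg's kind, in the IAO basis.

Eyes on C4 and O9, and on C5 and S6, along the path: 25% into the stretch of the path in which the bonds change, the electronic energy at B3LYP-D3(BJ)/def2-SVP in the gas phase stands at 7.7 kcal/mol above the minimum at the reactant end of the path; C4-O9 is 2.43 Å long (bond order 0.14), C5-S6 is 2.21 Å long (0.56).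

Where does the transition state lie? The transition state lies at 51% of the stretch of the path in which the bonds change. How high does it stand? The saddle point comes out at a barrier of 11.0 kcal/mol in electronic energy above the minimum at the reactant end of the path at B3LYP-D3(BJ)/def2-SVP in the gas phase. Beside it goes a barrier of 23.4 kcal/mol in electronic energy above the minimum at the reactant end of the path at ωB97M-V/def2-TZVP//B3LYP-D3(BJ)/def2-SVP in the gas phase. The path runs in one stage.

How far have C4-O9 and C5-S6 come at the transition state? The two forming and breaking bonds have made 46% of their change in bond order at the transition state, on average: by that measure (under 40% early, over 60% late) it is central; where it lies on the way, in per cent of the stretch, is another measure. Which of the two has moved on further there? At the transition state, C4-O9 is less advanced than C5-S6. And do they change in step, or one after the other? Along the path C4-O9 lags behind C5-S6. Per bond: C5-S6 reaches half of its change at 44% of the stretch of the path in which the bonds change, and C4-O9 reaches half of its change at 64% of that stretch.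

C4-O9 and C5-S6 once more: 100% into the stretch of the path in which the bonds change, the electronic energy at B3LYP-D3(BJ)/def2-SVP in the gas phase stands at 2.9 kcal/mol below the minimum at the reactant end of the path; C4-O9 is 1.49 Å long (bond order 0.87), C5-S6 is 2.86 Å long (0.04). At 100% of that stretch the path is not yet at its end: the energy there lies 7.7 kcal/mol above the minimum at the product end of the path. The calculation gives a reaction energy of -10.6 kcal/mol in electronic energy between the minima at the two ends of the path at B3LYP-D3(BJ)/def2-SVP in the gas phase. A basis as small as def2-SVP describes oxidised sulfur poorly. This step's reaction energy is better taken from ωB97M-V/def2-TZVP, which on the same geometries gives -0.4 kcal/mol. By experiment, the equilibrium between an allylic sulfoxide and its sulfenate usually lies on the side of the sulfoxide.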